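`CNC(=O)[C:7](/[CH:3]=[CH:9]\[CH:5]=[CH2:6])=[O:1]`

One new bond has to be made: C6-O1 forms, joining the terminal methylene carbon C6 to the ketone oxygen O1. No bond breaks outright. C7-O1 drops to a single bond, as do C6-C5 and C9-C3, while C3-C7 rises to a double bond and C5-C9 rises to a double bond as well. The open-chain reactant `C=C/C=C\C(=O)C(=O)NC` thereby becomes the cyclic product `CNC(=O)C1=CC=CCO1`, in which a six-membered ring holds one oxygen atom and carries the methylamide group on the carbon next to that oxygen. The amide itself takes no part in the drawn changes. In labelled form the step is `CNC(=O)[C:7](/[CH:3]=[CH:9]\[CH:5]=[CH2:6])=[O:1]>>CNC(=O)[C:7]1=[CH:3][CH:9]=[CH:5][CH2:6][O:1]1`.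

What does it cost to reach the saddle point, and how does the quoted figure depend on the kind of energy chosen? A convention is needed at this point: unless something else is named, an energy here is an electronic energy at ωB97M-V/def2-TZVP on geometries from B3LYP-D3(BJ)/def2-SVP in the gas phase, and a barrier is counted from the reactant at its lowest located minimum. For the ring closure the computed result is a 22.3 kcal/mol barrier in electronic energy above the reactant at its lowest located minimum at ωB97M-V/def2-TZVP//B3LYP-D3(BJ)/def2-SVP in the gas phase.

The vibrational terms come next, taken one at a time. As for the zero-point term, going from electronic energy to electronic energy with zero-point energy at B3LYP-D3(BJ)/def2-SVP in the gas phase moves the barrier, counted from the reactant at its lowest located minimum, by 0.1 kcal/mol, which counts as about the same. With it included, the calculation yields a 22.1 kcal/mol barrier in electronic energy with zero-point energy above the reactant at its lowest located minimum at ωB97M-V/def2-TZVP//B3LYP-D3(BJ)/def2-SVP in the gas phase. For the thermal terms, going from electronic energy to enthalpy at B3LYP-D3(BJ)/def2-SVP in the gas phase moves the barrier, counted from the reactant at its lowest located minimum, by 0.9 kcal/mol, which counts as about the same. The corresponding figure is a 21.3 kcal/mol barrier in enthalpy above the reactant at its lowest located minimum at ωB97M-V/def2-TZVP//B3LYP-D3(BJ)/def2-SVP in the gas phase.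

Free energy can be evaluated in two ways. In the treatment of low modes after Grimme, the entropy of each vibration is interpolated between that of a harmonic oscillator and that of a free rotor, leaning toward the rotor as the vibration gets softer, while zero-point energy and enthalpy stay harmonic. Under that treatment the step has a 23.1 kcal/mol barrier in free energy (low modes after Grimme, 1 atm) above the reactant at its lowest located minimum at ωB97M-V/def2-TZVP//B3LYP-D3(BJ)/def2-SVP in the gas phase. At the other standard state it has a 23.1 kcal/mol barrier in free energy (low modes after Grimme, 1 M) above the reactant at its lowest located minimum at ωB97M-V/def2-TZVP//B3LYP-D3(BJ)/def2-SVP in the gas phase. In the purely harmonic treatment, going from electronic energy to free energy (harmonic, 1 atm) at B3LYP-D3(BJ)/def2-SVP in the gas phase raises the barrier, counted from the reactant at its lowest located minimum, by 1.1 kcal/mol. The saddle point then stands at a 23.4 kcal/mol barrier in free energy (harmonic, 1 atm) above the reactant at its lowest located minimum at ωB97M-V/def2-TZVP//B3LYP-D3(BJ)/def2-SVP in the gas phase.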